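In `CO[c:2]1[c:11]([O:9][CH2:12][CH:3]=[CH2:1])[cH:8][cH:4][cH:10][cH:6]1>>CO[C@@:2]1([CH2:1][CH:3]=[CH2:12])[C:11](=[O:9])[CH:8]=[CH:4][CH:10]=[CH:6]1` one bond has to be made and one broken: C2-C1 forms, O9-C12 breaks. The reactant, `[CH2:1]=[CH:3][CH2:12][O:9][c:11]1[cH:8][cH:4][cH:10][cH:6][c:2]1OC`, is a six-membered carbon ring with two oxygen substituents on neighbouring carbons: a methoxy group on C2 and, on C11, the ether oxygen O9 that carries the allyl chain. That chain runs from O9 through C12 and C3 to the terminal carbon C1, with the double bond between C3 and C1 as drawn. The new bond joins this terminal carbon to C2, the ring carbon next to C11. At the transition state the six atoms C2, C11, O9, C12, C3 and C1 form a boat-shaped ring. C2 bears the methoxy group and no hydrogen, so in the product, `[CH2:12]=[CH:3][CH2:1][C@@:2]1(OC)[CH:6]=[CH:10][CH:4]=[CH:8][C:11]1=[O:9]`, it is a quaternary carbon carrying both the methoxy group and the allyl chain. The chain is now attached at the opposite end: C1 is bound to C2, and C12 is the terminal carbon of the alkene. Within the chain, C12-C3 rises to a double bond and C3-C1 drops to a single bond. At the oxygen, C11-O9 rises to a double bond, which is the ketone of the product. The carbon ring keeps its six atoms: C2-C11, C11-C8 and C6-C2 each drop to a single bond, C8-C4 and C10-C6 rise to double bonds, and C4-C10 drops to a single bond. The product is thus a cyclohexadienone.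

Each number in a solvent rests on single points at the gas-phase geometries, in electronic energy at B3LYP-D3(BJ)/def2-SVP, and is set against the gas phase; the barrier is counted from the minimum at the reactant end of the path; up to 0.5 kcal/mol counts as about the same. The calculation finds a barrier of 34.6 kcal/mol in the gas phase for this rearrangement. With the conductor-like model, acetonitrile lowers the barrier by 1.1 kcal/mol; toluene lowers it by 0.6 kcal/mol. With SMD, acetonitrile lowers the barrier by 0.6 kcal/mol; toluene lowers it by 0.3 kcal/mol: the second counts as about the same as in the gas phase. The conductor-like model and SMD lie within 0.5 kcal/mol of each other in the barrier, for each solvent. As drawn, the methoxy group stays on C2 on both sides of the arrow. Charges are IAO charges. The labelled atoms are the six ring carbons, O9 and the three allyl carbons C12, C3 and C1; at them C2-C1 forms, O9-C12 breaks, C11-O9, C12-C3, C8-C4 and C10-C6 rise to double bonds, and C3-C1, C2-C11, C6-C2, C11-C8 and C4-C10 drop to single bonds. Signs aside, the labelled atoms bear 0.31 e more charge at the transition state than at the reactant end of the path. Of every 100 steps computed alike whose labelled atoms bear over 0.10 e more charge, signs aside, at the transition state, acetonitrile in the conductor-like model lowers the barrier in 62, leaves it about the same in 21 and raises it in 17: this step is one of the 62 with the lower barrier; in SMD acetonitrile lowers this step's barrier.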